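`C[c:2]1[n:5][cH:7][cH:9][n:6][n:11]1.O=[N+]([O-])/[CH:4]=[CH:1]/C1CC1`

Methyl on C2, hydrogen on C9, nitro on C4, cyclopropyl on C1: those are the groups at the reacting atoms in `C[c:2]1[n:5][cH:7][cH:9][n:6][n:11]1.O=[N+]([O-])/[CH:4]=[CH:1]/C1CC1>>C[C@:2]12[N:5]=[CH:7][C@H:9]([N:6]=[N:11]1)[C@@H:4]([N+](=O)[O-])[C@@H:1]2C1CC1`. As drawn, from left to right, this step is a Diels-Alder reaction of an azine with an alkene.

Left side, two molecules. The azine is a triazine, a six-membered ring of three carbons and three nitrogens. In that ring C2 and C9 are separated by N5 and C7 on one side and by N11 and N6 on the other. The alkene is a two-carbon unit, C1-C4, drawn trans, and each of its carbons also carries one hydrogen. The cyclopropyl group is a three-membered carbon ring, joined to the alkene through one of its carbons.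

Right side, one molecule: a bicyclic adduct of the two partners. Two bonds are new here. C2-C1 forms, and C9-C4 forms. No bond is gone outright; the rest of the change is in bond order. C2-N11 drops to a single bond, C2-N5 drops to a single bond, N6-C9 drops to a single bond, and C7-C9 drops to a single bond. N11-N6 rises to a double bond, and N5-C7 rises to a double bond. C1-C4 drops to a single bond. C2 and C9 are now bridgeheads, and C1 and C4 make up a third two-atom bridge beside the two that the old ring supplies. The product is drawn as one stereoisomer, with stereocentres at C2, C9, C1 and C4.

A reaction energy is the difference between the separate, relaxed molecules of the two sides; the geometries come from B3LYP-D3(BJ)/def2-SVP and stay the same at both levels; electronic energies in the gas phase are used throughout. From M06-2X/def2-TZVP to ωB97M-V/def2-TZVP this step's reaction energy goes from -11.9 kcal/mol to -15.9 kcal/mol: a shift of -4.0 kcal/mol. Among the 586 steps counted for this class, the median shift is -3.1 kcal/mol, with eight of ten between -3.7 kcal/mol and -2.6 kcal/mol; this step is among those counted and lies under that span. For a further step in this class, take 3.1 kcal/mol off its reaction energy at M06-2X/def2-TZVP to estimate the one at ωB97M-V/def2-TZVP, with a margin of 0.6 kcal/mol, that span's farthest reach from its median; what the margin covers is the shift's spread among the counted steps, not the error of either level. This step by the rule: -11.9 kcal/mol less 3.1 kcal/mol comes to -15.0 kcal/mol; the value computed at ωB97M-V/def2-TZVP is -15.9 kcal/mol, 0.9 kcal/mol away, outside the margin.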